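The forecaster had the drawn structures and the list of bonds that change, and no number of the calculation: no energy, no distance, no charge. That is where a chemist stands with a scheme on the board and no computer. The scheme is `C/[N:1]=[CH:3]/C.C[C:5](=O)[NH2:7]>>C[N:1]([C:5](C)=O)[CH:3](C)[NH2:7]`. Partner A is `C/[CH:3]=[N:1]/C`, which bears N1 and C3, and partner B is `C[C:5]([NH2:7])=O`, which bears C5 and N7.

Start with the drawings. In partner A, N1 is double-bonded to C3, and each of those atoms carries a methyl group. In partner B, C5 carries a methyl group and the carbonyl oxygen, and N7 is the amide nitrogen with its two hydrogens. In the product, N1 holds its methyl group, C3 and the acetyl group, while C3 holds a methyl group and N7. So the acyl carbon C5 has moved from N7 to N1, and N7 has moved onto C3. C3-N7 forms, N1-C5 forms, C5-N7 breaks and C3-N1 drops to a single bond. The reacting atoms N1, C3, N7 and C5 form a ring of four atoms at the transition state.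

The forecaster reasoned that the carbonyl group would strengthen the amide carbon-nitrogen bond, so breaking it should cost a great deal. It expected N7 to be a weakened nucleophile since its lone pair would be delocalized into the carbonyl group. It thought N1 would be a weak nucleophile too. The forecaster judged that a ring of four atoms with this much bond reorganization should lie high in energy. The forecaster reasoned that C5-N7 would be the hardest bond to break, so it should be stretched at the transition state and still substantial. It expected N1-C5 to be partly made by then, and to be the shorter of the two. The forecaster judged that the tetrahedral character at C5 and the extent of bond exchange would put the transition state midway between reactant and product.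

Now the calculation, one question at a time. A word on the energies: energies are given in electronic energy at M06-2X/def2-TZVP//B3LYP-D3(BJ)/def2-SVP in the gas phase, unless something else is named, and a barrier is counted from the separated molecules. Which pair of frontier orbitals lies closer? On the separate molecules, the calculation has the HOMO of partner B at -6.8 eV at B3LYP-D3(BJ)/def2-SVP and the LUMO of partner A at 0.1 eV at B3LYP-D3(BJ)/def2-SVP. The gap from the HOMO of partner B to the LUMO of partner A at B3LYP-D3(BJ)/def2-SVP, 6.9 eV, is smaller than the gap from the HOMO of partner A to the LUMO of partner B at B3LYP-D3(BJ)/def2-SVP, 7.5 eV.

How many stages does the climb take? The path has a single stage. And how high is it? The calculation puts the step at a 52.4 kcal/mol barrier in electronic energy above the separated molecules at M06-2X/def2-TZVP//B3LYP-D3(BJ)/def2-SVP in the gas phase. The blind forecast of 42.0 kcal/mol for the barrier in electronic energy above the separated molecules at M06-2X/def2-TZVP//B3LYP-D3(BJ)/def2-SVP in the gas phase was 10.4 kcal/mol too low.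

Next comes the geometry of the saddle point, bond by bond, and the new bond on the acyl carbon is the place to begin. The optimised structure has N1-C5 at 2.04 Å at the transition state, to set beside N1-C5 at 1.37 Å at the product end of the path. The blind forecast of 1.75 Å for N1-C5 at the transition state was 0.29 Å too short.

Now the bond that breaks. The same structure has C5-N7 at 1.59 Å, against C5-N7 at 1.37 Å at the reactant end of the path. The blind forecast of 1.95 Å for C5-N7 at the transition state was 0.36 Å too long. Side by side, N1-C5 at the transition state, 2.04 Å, is longer than C5-N7, 1.59 Å. The forecaster's guess that N1-C5 would be the shorter of the two does not hold.

The remaining new bond joins N7 to C3, with C3-N7 at 1.77 Å at the transition state, to set beside C3-N7 at 1.46 Å at the product end of the path. N1-C5 at the transition state, 2.04 Å, is longer than C3-N7, 1.77 Å.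

Bond orders come next. Bond orders are Wiberg bond orders in the IAO basis and charges are IAO charges, at B3LYP-D3(BJ)/def2-SVP. The calculation assigns a C3-N7 bond order of 0.58 at the transition state, an N1-C5 bond order of 0.35 and a C5-N7 bond order of 0.76. The old double bond shows a C3-N1 bond order of 1.28.

Charge is the other thing a chemist asks about. Partner A has taken up 0.12 e of charge at the transition state, and partner B has given up 0.12 e of charge at the transition state. Atom by atom, N1 has -0.28 e on N1 at the reactant end of the path and then -0.44 e on N1 at the transition state. N7 has -0.49 e on N7 at the reactant end of the path and then -0.40 e on N7 at the transition state. C3 has 0.07 e on C3 at the reactant end of the path and then 0.16 e on C3 at the transition state. C5 has 0.45 e on C5 at the reactant end of the path and then 0.45 e on C5 at the transition state.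

How far has the exchange come at the saddle point? C3-N7 has made 57% of its change in bond order, and N1-C5 has made 29% of its change in bond order. C5-N7 has made 37% of its change in bond order, and the three forming and breaking bonds have made 41% of their change in bond order on average. Along the path C5-N7 and N1-C5 change together. Where does that place the saddle point on the path? The blind forecast that the transition state would be central holds: the saddle point is central.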